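What changes in the step `N[C:1](O)=[O:4].C[CH2:8][C:6](C)(O)[OH:2]>>C[CH2:8][C:1](N)(O)[OH:4].C[C:6](O)=[O:2]`, how does its barrier stand between two kinds of calculation, and what carries over to a next step of its class?

C1-C8 and O4-H2 have to be made, and C8-C6 and O2-H2 have to be broken. The steps of one class all share one pattern of changing bonds between the same elements; in this step a carbon-carbon bond forms, a hydrogen-oxygen bond forms, a carbon-carbon bond breaks, a hydrogen-oxygen bond breaks, a carbon-oxygen single bond becomes a double bond and a carbon-oxygen double bond becomes a single bond; the members are steps that start from two molecules, taken from a public data set and computed anew. The sorting looks at the changing bonds and at which of them share an atom, at nothing beyond in the molecules; the members hold up to 10 non-hydrogen atoms.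

Carbamic acid, `N[C:1](O)=[O:4]`, has C1 bearing an amino group and a hydroxyl group beside its double bond to O4. The partner, `C[CH2:8][C:6](C)(O)[OH:2]`, is a four-carbon geminal diol. Its carbon C6 carries a methyl group, a hydroxyl group, the oxygen O2 with H2 on it, and the methylene carbon C8, which belongs to an ethyl group. The ethyl group passes from C6 to C1 through C8, and H2 passes from O2 to O4. C6-O2 rises to a double bond, and C1-O4 drops to a single bond. At the saddle point the reacting atoms C1, C8, C6, O2, H2 and O4 form a ring of six atoms. New in `C[CH2:8][C:1](N)(O)[OH:4]` are the ethyl group on C1 and the hydroxyl group made of O4 and the former H2, so C1 now bears the amino group, two hydroxyl groups and C8. The other product, `C[C:6](=[O:2])O`, is acetic acid, with C6 now bearing the methyl group, a hydroxyl group and the double bond to O2.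

On geometries from B3LYP-D3(BJ)/def2-SVP throughout: electronic energies in the gas phase, with barriers from the separated molecules. The barrier of this step: 73.5 kcal/mol at M06-2X/def2-TZVP; 73.3 kcal/mol at ωB97M-V/def2-TZVP; the move, -0.2 kcal/mol. The class's own record, 119 steps computed alike: a median move of +1.4 kcal/mol, eight of ten from -0.2 kcal/mol to +2.2 kcal/mol: this step lies at the lower edge of that span. The class's median move, +1.4 kcal/mol, is smaller than the allowance, so it is the allowance that counts; what carries over to a next step computed alike is the barrier at M06-2X/def2-TZVP plus the class's median, with an allowance of 1.6 kcal/mol, as an estimate of the barrier at ωB97M-V/def2-TZVP: of the steps counted, eight of ten or more bear that out. For this step the sum of 73.5 kcal/mol and the median is 74.9 kcal/mol; the barrier at ωB97M-V/def2-TZVP is 73.3 kcal/mol, 1.6 kcal/mol away, within the allowance; without the median the distance is 0.2 kcal/mol; on this step the median added makes the miss larger, not smaller. This step is itself among the 119 steps counted.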